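`c1cc[c:1]([c:2](-[c:5]2[n:10]([c:8](c([cH:6]2)CN2CCN(C)CC2)C)-[c:12]2ccc(c[cH:9]2)F)[cH:4]1)[F:11]`

The part that moves is the bond C2-C5, which joins a fluorinated benzene ring to a pyrrole ring in this molecule: `c1cc[c:1]([c:2](-[c:5]2[n:10]([c:8](c([cH:6]2)CN2CCN(C)CC2)C)-[c:12]2ccc(c[cH:9]2)F)[cH:4]1)[F:11]`. No bond forms or breaks: this is the passage of two joined aromatic rings through one plane. The pyrrole ring holds a methyl group on C8, and the carbon between C6 and C8 carries a methylene link to a piperazine ring, whose far nitrogen bears a methyl group. Both energies and geometries were produced by a neural network potential, OrbMol v2. The benzene ring attached through C12 carries a fluorine on the carbon opposite C12. Four neighbours flank the moving bond, and they decide which atoms meet during the turn. Around C2-C5, C4 bears a hydrogen, C1 bears a fluorine, C6 bears a hydrogen and N10 bears an aryl ring. In the flat form C1 lines up with C6, and C4 with N10.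

The drawing leaves several questions open. How far is one ring turned against the other at each point? Does the bond C2-C5 itself change? Which contacts tighten at the top? Does the ring on N10 stay still during the turn? What does the climb cost, and do the start and end differ in energy?

Take the geometry first. The twist of one ring against the other goes from about 45° at the outset to 1° at the top and to about 45° at the finish. At the top the dihedral angle C1-C2-C5-N10 comes to 179°. C2-C5 keeps the value 1.47 Å from start to end. The potential was fitted to ωB97M-V with def2-TZVPD. Where C1 passes C6, F11···H6 closes to 2.14 Å at the top, and where C4 passes N10, H4···C12 closes to 2.28 Å at the top. A turn about N10-C12 comes with the motion.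

The energies come next. Counting starts at the starting minimum, with gas-phase electronic energy, unless noted. The turn takes a climb of 3.7 kcal/mol in electronic energy to the saddle point, and it carries a free energy barrier of 4.5 kcal/mol at 298 K (low modes treated after Grimme). A single starting conformer lies behind the barrier. End minus start is 0.1 kcal/mol in electronic energy, too little to call one the lower, and the free energy of the step at 298 K comes to 0.0 kcal/mol. One further route remains outside this answer. The passage with C1 facing N10 was not computed.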